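In `C/[C:6](CC#N)=[S+:3]\[O-:4].C[C:5]#[C:2]Br>>C[C@@:6]1(CC#N)[S:3][O:4][C:2](Br)=[C:5]1C`, two bonds have to be made, C6-C5 and O4-C2, and no drawn bond breaks outright. C6-S3 is drawn as a double bond on the left and drops to a single bond. C5-C2 is drawn as a triple bond on the left and as a double bond on the right. As drawn, from left to right, this step is a 1,3-dipolar cycloaddition of a sulfine (a thiocarbonyl oxide) to an alkyne. On the left, S3 carries the formal plus charge and O4 the formal minus charge. C6 bears a methyl group and a short chain that ends in the cyano group, and both stay on C6. The bromine stays on C2 and the methyl group on C5. As drawn, the product holds a ring of five atoms: C6, S3, O4, C2 and C5.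

How high is the saddle point between the two molecules, and how far does that number differ from one level to the next? The saddle point and the minima on both sides were optimised at B3LYP-D3(BJ)/def2-SVP, and every other level here is a single point on those structures. Throughout, energies are given in electronic energy at B3LYP-D3(BJ)/def2-SVP in the gas phase, unless something else is named, and a barrier is counted from the separated molecules.

Two of the other levels share the functional of the geometry's own level and change the basis set. Here the calculation finds that, set against B3LYP-D3(BJ)/def2-SVP, B3LYP-D3(BJ)/6-31G(d)//B3LYP-D3(BJ)/def2-SVP moves the barrier, counted from the separated molecules, by 0.8 kcal/mol, which counts as about the same, both in electronic energy in the gas phase. On the second of these, set against B3LYP-D3(BJ)/def2-SVP, B3LYP-D3(BJ)/def2-TZVP//B3LYP-D3(BJ)/def2-SVP raises the barrier, counted from the separated molecules, by 6.6 kcal/mol, both in electronic energy in the gas phase.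

Two further levels use another functional with those same two basis sets. For the first of them, set against B3LYP-D3(BJ)/def2-SVP, M06-2X/6-31G(d)//B3LYP-D3(BJ)/def2-SVP raises the barrier, counted from the separated molecules, by 3.3 kcal/mol, both in electronic energy in the gas phase. For the second, set against B3LYP-D3(BJ)/def2-SVP, M06-2X/def2-TZVP//B3LYP-D3(BJ)/def2-SVP raises the barrier, counted from the separated molecules, by 10.4 kcal/mol, both in electronic energy in the gas phase.

One level remains, with a third functional and the basis set of the geometry's own level. For this one, set against B3LYP-D3(BJ)/def2-SVP, PBE0-D3(BJ)/def2-SVP//B3LYP-D3(BJ)/def2-SVP moves the barrier, counted from the separated molecules, by 0.3 kcal/mol, which counts as about the same, both in electronic energy in the gas phase.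

And the barriers themselves? In the calculation, the barrier in electronic energy above the separated molecules in the gas phase, always with the saddle point and the minima on both sides as optimised at B3LYP-D3(BJ)/def2-SVP, comes to 17.5 kcal/mol at B3LYP-D3(BJ)/def2-SVP, 16.7 kcal/mol at B3LYP-D3(BJ)/6-31G(d), 24.1 kcal/mol at B3LYP-D3(BJ)/def2-TZVP, 20.8 kcal/mol at M06-2X/6-31G(d), 27.9 kcal/mol at M06-2X/def2-TZVP and 17.8 kcal/mol at PBE0-D3(BJ)/def2-SVP.

What separates the two sides of the step, from the starting molecules to the ring? The calculation arrives at a reaction energy in electronic energy between the separate, relaxed molecules of the two sides at B3LYP-D3(BJ)/def2-SVP in the gas phase that comes to -62.4 kcal/mol. Next come a reaction energy in electronic energy between the separate, relaxed molecules of the two sides at B3LYP-D3(BJ)/6-31G(d)//B3LYP-D3(BJ)/def2-SVP in the gas phase that comes to -62.5 kcal/mol and a reaction energy in electronic energy between the separate, relaxed molecules of the two sides at B3LYP-D3(BJ)/def2-TZVP//B3LYP-D3(BJ)/def2-SVP in the gas phase that comes to -45.6 kcal/mol. The remaining three are a reaction energy in electronic energy between the separate, relaxed molecules of the two sides at M06-2X/6-31G(d)//B3LYP-D3(BJ)/def2-SVP in the gas phase that comes to -67.5 kcal/mol, a reaction energy in electronic energy between the separate, relaxed molecules of the two sides at M06-2X/def2-TZVP//B3LYP-D3(BJ)/def2-SVP in the gas phase that comes to -51.2 kcal/mol and a reaction energy in electronic energy between the separate, relaxed molecules of the two sides at PBE0-D3(BJ)/def2-SVP//B3LYP-D3(BJ)/def2-SVP in the gas phase that comes to -68.7 kcal/mol.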